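Start with what the drawing itself settles: `CS[C:5](=[S:8])[O:9][CH2:1]/[CH:3]=[CH:4]/[N+](=O)[O-]>>CS[C:5]([S:8][C@H:4]([N+](=O)[O-])[CH:3]=[CH2:1])=[O:9]`. On the left, C5 carries a methylthio group, the doubly bonded sulfur S8 and the oxygen O9. O9 is attached to the methylene carbon C1, C1 to C3, and C3 is double-bonded to C4, which bears the nitro group. On the right, S8 sits on C4, the nitro group is still on C4, and C1 has become a methylene end.

As drawn, from left to right, this step is a [3,3] rearrangement of an O-allylic thiono compound to the S-allylic thiolo compound, drawn as one step.

What must change? S8-C4 forms and O9-C1 breaks. Around them, C5-O9 rises to a double bond and S8-C5 drops to a single bond, while C1-C3 rises to a double bond and C3-C4 drops to a single bond. The new bond therefore lands on the carbon bearing the nitro group, and the bond that breaks leaves an unsubstituted methylene carbon. The drawing cannot say how long these bonds are at the saddle point, how far each has come, or what the climb costs. Each of those has to be asked in turn.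

At the transition state the reacting atoms form a ring of six atoms, in a chair. How long are the two bonds there? The optimised structure has lengths of 2.54 Å for S8-C4 and 1.95 Å for O9-C1 at the transition state. For comparison, the path starts with O9-C1 at 1.43 Å at the reactant end of the path and ends with S8-C4 at 1.85 Å at the product end of the path.

Lengths of two different bonds are hard to compare directly, and a common measure is needed. Here, by bond order is meant the Wiberg bond order in the IAO basis, by charge the IAO charge, at B3LYP-D3(BJ)/def2-SVP. The saddle point has an S8-C4 bond order of 0.32 at the transition state and an O9-C1 bond order of 0.38. Which of the two has come further? S8-C4 has made 33% of its change in bond order, and O9-C1 has made 58% of its change in bond order. At the transition state, O9-C1 is further along than S8-C4.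

Does charge shift between the two heteroatoms? The reactant end has a charge of -0.19 e on S8 at the reactant end of the path, and the saddle point has a charge of -0.11 e on S8 at the transition state. For the oxygen, the calculation has a charge of -0.30 e on O9 at the reactant end of the path and a charge of -0.38 e on O9 at the transition state.

Where does this saddle point lie between reactant and product? The two forming and breaking bonds have made 45% of their change in bond order on average, and this is a central transition state. Does anything stand between the two ends? In the calculation, the path runs in one stage.

That leaves the energies, and their convention has to be fixed: energies are given in electronic energy at ωB97M-V/def2-TZVP//B3LYP-D3(BJ)/def2-SVP in the gas phase and a barrier is counted from the minimum at the reactant end of the path, unless something else is named. How high is the climb? The calculation gives a barrier of 35.4 kcal/mol in electronic energy above the minimum at the reactant end of the path at ωB97M-V/def2-TZVP//B3LYP-D3(BJ)/def2-SVP in the gas phase. And where does the step end? It closes with a reaction energy that comes to -0.4 kcal/mol in electronic energy between the minima at the two ends of the path at ωB97M-V/def2-TZVP//B3LYP-D3(BJ)/def2-SVP in the gas phase.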